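`C[C:5](=O)[O:6]/[C:8](C)=[N:2]/c1cc(F)cc(F)c1>>C[C:5](=O)[N:2](c1cc(F)cc(F)c1)[C:8](C)=[O:6]`

`COC/[N:2]=[C:8](\C)[O:6][C:5](C)=O>>COC[N:2]([C:8](C)=[O:6])[C:5](C)=O`

The two reactions shown share their class: either one, taken from left to right as drawn, is a Mumm rearrangement.

One thing differs between the two reactions: the group on N2, a 3,5-difluorophenyl ring in the 3,5-difluorophenyl member and a methoxymethyl group in the methoxymethyl member. Left-hand side, either member: an open chain in which an acetyl unit, with C5 as its carbonyl carbon, is tied through O6 to C8; C8 also bears a methyl group and is double-bonded to N2, so N2 has two neighbours, C8 and its group. Right-hand side, either member: N2 has three neighbours, its group plus the carbonyl carbons C5 and C8, and O6 is a carbonyl oxygen on C8 alone. Each side is a single molecule. For both members, N2-C5 is a new bond on the right-hand side and O6-C5 is gone. C8-O6 rises to a double bond, and C8-N2 drops to a single bond. The changed group sits directly on N2 on both sides, so on an atom whose bonds change. In the 3,5-difluorophenyl member a ring carbon is the atom attached to N2, and the two fluorines stand further off, on the ring carbons meta to that one. In the methoxymethyl member a methylene carbon is attached to N2, and the methoxy oxygen stands further off, on that methylene carbon.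

Lower means further towards the negative; at 1.0 kcal/mol or less apart, two reaction energies are too close to call; the four reaction energies are electronic energies, computed at B3LYP-D3(BJ)/def2-SVP; the same structures, those optimised in the gas phase, are used in both media; for both members the reaction energy is taken between the reactant and the product, each at its lowest located minimum, right-hand side less left-hand side.

The 3,5-difluorophenyl member's reaction energy in the gas phase amounts to -13.1 kcal/mol, the methoxymethyl member's to -20.4 kcal/mol, so that the methoxymethyl member lies 7.3 kcal/mol lower.

The 3,5-difluorophenyl member has a reaction energy of -13.8 kcal/mol in a conductor-like polarizable continuum model of toluene, the methoxymethyl member one of -20.5 kcal/mol: a difference of 6.7 kcal/mol, and the methoxymethyl member lies lower.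

Subtracting the 3,5-difluorophenyl member's reaction energy from the methoxymethyl member's gives the energy of a formal exchange: the methoxymethyl member's reaction forwards, the 3,5-difluorophenyl member's backwards.

From the gas phase to the conductor-like model of toluene, -0.7 kcal/mol is the shift of the 3,5-difluorophenyl member's reaction energy and -0.1 kcal/mol that of the methoxymethyl member's; the difference reads -7.3 kcal/mol in the gas phase and -6.7 kcal/mol in the conductor-like model of toluene and so changes by 0.6 kcal/mol.

In this class, where 136 pairs of 109 reactions are counted, the median shift of a reaction energy is 0.5 kcal/mol in size, the median change of a difference 0.3 kcal/mol; eight in ten differences change by 0.6 kcal/mol or less; 96 pairs can be ranked in the gas phase, and in the conductor-like model of toluene the ranking is unchanged in 93, reversed in none and lost, as too close, in 3; this pair was itself counted.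

For one more pair from the class, take the difference as it stands in the gas phase and use that value in the conductor-like model of toluene: eight pairs out of ten stay within 0.6 kcal/mol; in 93 of the 96 ranked pairs the lower member stays the same; single reaction energies are shifted more, but less than twice as much: 0.5 kcal/mol against 0.3 kcal/mol in the median; the accuracy of the continuum model is not what these counts test.

This pair's own difference changes by 0.6 kcal/mol between the two settings, within the rule's 0.6 kcal/mol; the methoxymethyl member stays the lower member, in the gas phase and in the conductor-like model of toluene.

How often such an estimate holds was counted on some computed cases of the class; for further cases it may hold less often.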